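The drawing to start from is `CC(C)(C)[N+:6](=[CH2:4])[O-:2].OC[C:8]#[CH:9]>>CC(C)(C)[N:6]1[CH2:4][CH:9]=[C:8](CO)[O:2]1`. On the left stands the nitrone, `[CH2:4]=[N+:6]([O-:2])C(C)(C)C`. Its nitrogen, N6, bears a tert-butyl group and a formal plus charge. N6 also has a double bond to the methylene carbon C4 and a single bond to O2, which carries the formal minus charge. C4 has nothing on it beyond its two hydrogens. So O2, N6 and C4 make a chain of three atoms with the charged nitrogen in the middle, and the two ends of that chain are the atoms that pick up new bonds.

The other partner is the alkyne `[CH:9]#[C:8]CO`. Its triple bond runs between C8 and C9. C9 is the terminal carbon and holds one hydrogen. C8 holds the hydroxymethyl group, and that group takes no part in any bond change.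

Now trace the atoms into the product, `CC(C)(C)[N:6]1[CH2:4][CH:9]=[C:8](CO)[O:2]1`. C4-C9 forms, and O2-C8 forms. The chain of three and the two alkyne carbons close up, so the product has a ring of five atoms: N6, C4, C9, C8, O2 and back to N6. The drawing joins the methylene end of the nitrone to the terminal alkyne carbon, and the oxygen end to the carbon with the hydroxymethyl group. That group therefore stands on C8, right beside the ring oxygen O2. C4-N6 drops to a single bond, and C9-C8 drops to a double bond, which now lies inside the ring. N6-O2 is drawn as a single bond on both sides of the arrow, and N6 keeps its tert-butyl group. The product as drawn carries no formal charges. At the saddle point the reacting atoms form a ring of five atoms. How high does that saddle point lie?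

Energies are electronic, at B3LYP-D3(BJ)/def2-SVP; the barrier is counted from the complex of the two partners; each number in a solvent rests on single points at the gas-phase geometries and is set against the gas phase; 0.5 kcal/mol or less counts as about the same. In the calculation this step has a barrier of 15.5 kcal/mol in the gas phase. In acetonitrile the conductor-like model raises the barrier by 1.9 kcal/mol and SMD raises it by 1.8 kcal/mol. In toluene the conductor-like model raises the barrier by 1.0 kcal/mol and SMD raises it by 0.8 kcal/mol. Acetonitrile leaves the barrier 0.9 kcal/mol above where toluene leaves it, both in the conductor-like model. Charges are IAO charges. The labelled atoms are O2, N6 and C4 of the nitrone and C8 and C9 of the alkyne: at them C4-C9 and O2-C8 form, C4-N6 drops to a single bond and C9-C8 drops to a double bond. Signs aside, the labelled atoms bear 0.24 e less charge at the transition state than at the reactant end of the path. Take 100 steps computed alike whose labelled atoms bear over 0.10 e less charge, signs aside, at the transition state: acetonitrile in the conductor-like model lowers the barrier in 31 of them, leaves it about the same in 36 and raises it in 33; this step is among the 33 with the higher barrier; in SMD acetonitrile raises this step's barrier.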